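How high is the barrier for this ring? Start with the drawing: `[N:3]1([CH2:7][CH2:6][CH:1]([C:4](=O)Nc2c(cc(c(c2)Cl)N)OC)[CH2:2][CH2:5]1)CCC`. No bond forms or breaks: this is a piperidine ring moving out of its chair. The ring runs from N3 through C5, C2, C1, C6 and C7 back to N3, and the chain C7-C6-C1-C2-C5-N3 is the part that moves. N3 carries a propyl chain. C1, across the ring from N3, carries C4, the carbonyl carbon of an amide whose nitrogen holds a benzene ring with methoxy, amino and chloro groups. The chair is the one in which C4 on C1 is equatorial. The source of both energies and geometries is OrbMol v2, a neural network potential. The drawing leaves the shapes open. What form does the ring reach, how does its pucker run along the path, and what happens around N3? The ring starts as a chair and finishes as a twist-boat. The total pucker of the ring reads 0.53 Å at the transition state, against 0.53 Å in the chair and 0.76 Å in the twist-boat. The total of the bond angles around N3 is about 355° in the chair, 350° in the transition state and about 345° in the twist-boat. The potential mimics ωB97M-V in def2-TZVPD. With the shapes read, we can return to your question. The measure is gas-phase electronic energy, from the first minimum. On its way out of the chair, the ring crosses an 8.6 kcal/mol barrier. The path was traced from one initial conformer. Counted from the start, the final form is 2.8 kcal/mol higher. The twist-boat faces a return barrier of 5.8 kcal/mol. Other ways out of this chair, and the other chair, were not computed.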